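Bonds made and broken in `c1c(ccc(c1Cl)F)NC(c1cc(S(=O)(N2C[C@@H](O)C[CH2:2][C@@H:1]([O:9][C:4](=[O:5])C)C2)=O)c(cc1)F)=O>>[OH:5][C:4](C)=[O:9].O=S(c1cc(ccc1F)C(=O)Nc1cc(c(F)cc1)Cl)(N1C[CH:1]=[CH:2]C[C@H](O)C1)=O`: O5-H2 forms, O9-C1 breaks, C2-H2 breaks. The drawing shows a loss of acetic acid from an acetate.

Beyond those three, the drawn structures show more changes. C4-O5 turns into a single bond, C4-O9 becomes double, and C1-C2 turns into a double bond. Note the atoms: O5 is the carbonyl oxygen of the acetate and picks up H2, while O9 is the oxygen joined to the ring carbon C1. In the acid on the product side, both oxygens stay on C4.

Surroundings of the reacting atoms. C1 carries O9 and is bonded to C2 and to a methylene group next to the ring nitrogen. C2 is a ring methylene carbon, and its other ring neighbour is a second methylene group, next to the carbon with the hydroxyl group. The ring in the reactant has seven atoms, and so does the ring in the alkene product. The ring nitrogen carries an arylsulfonyl group. That arene also bears a fluorine and an amide group, whose nitrogen carries a second arene with fluorine and chlorine on it.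

Reference lengths for later: the reactant has O9-C1 measuring 1.45 Å at the reactant end and C2-H2 at 1.09 Å in the path's first minimum. The acid on the product side has O5-H2 at 0.98 Å in the path's last minimum.

Open questions. How long are the three bonds at the transition state? What do the bonds to H2 look like there, on each side? What has happened at O9-C1? And how do C4-O5, C4-O9 and C1-C2 stand at that same point?

Geometry of the saddle point: the optimised structure shows O5-H2 of length 1.32 Å and O9-C1 at 2.03 Å and C2-H2 at 1.32 Å at the transition state.

A note on terms: Wiberg bond orders stem from GFN2-xTB. For the two bonds to H2, the transition state shows a bond order of 0.36 for O5-H2 at the saddle point and a bond order of 0.44 for C2-H2. The bond to the acetate oxygen comes in with a bond order of 0.29 for O9-C1.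

Around the acetate carbon, the same structure has a bond order of 1.38 for C4-O5 and a bond order of 1.50 for C4-O9. In the ring, the picture has a bond order of 1.39 for C1-C2.

Now the energy question: how high is this saddle point, and where does the step finish?

A neural network potential named OrbMol v2 provided both energies and geometries. The potential approximates ωB97M-V with def2-TZVPD. Each electronic energy holds a correction from a small network trained on similar steps at the potential's target DFT level.

For the energies: barriers count from the minimum on the reactant side, as gas-phase free energy (low modes after Grimme, 298 K, 1 atm).

In the calculation, the climb comes out as a 42.3 kcal/mol barrier. The barrier is that of a single starting conformer.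

The computed step comes with an energy change of 4.5 kcal/mol, between the two end minima, with the products together as one complex. The drawing leaves out a hydrogen bond from a hydroxyl hydrogen to O5, present at the start and at the saddle point. The correction enters the electronic energy only, and the thermal terms are the potential's own.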